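Reactant end of the path: as drawn, two separate molecules stand on the left of the arrow, `C=[N+]([O-])CC` and `C/C=C/C`. With labels, the whole step is `CC[N+:1](=[CH2:3])[O-:8].C/[CH:4]=[CH:9]/C>>CC[N:1]1[CH2:3][C@@H:4](C)[C@H:9](C)[O:8]1`. The step drawn here, read from left to right, is a 1,3-dipolar cycloaddition of a nitrone to an alkene.

Read the nitrone atom by atom. N1 carries the ethyl group, a double bond to C3 and a single bond to O8. N1 has a formal plus charge, O8 has a formal minus charge, and C3 is a methylene end. So C3, N1 and O8 make a chain of three atoms, with C3 and O8 as its outer atoms. The alkene is quick to read: C4 and C9 share a double bond, and each carries one methyl group and one hydrogen.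

On the right stands `CC[N:1]1[CH2:3][C@@H:4](C)[C@H:9](C)[O:8]1`, which has a five-membered ring. Going round that ring one meets N1, C3, C4, C9 and O8, and O8 closes back onto N1. The ethyl group stays on N1, the methyl groups stay on C4 and C9, and the formal charges are gone. C4 and C9 are drawn as stereocentres.

Comparing the two sides, two bonds must form: C3-C4 joins the methylene end to one alkene carbon, and O8-C9 joins the oxygen to the other. C3-N1 drops to a single bond, and C4-C9 drops to a single bond.

Now the path. For everything below, the level is B3LYP-D3(BJ)/def2-SVP in the gas phase, the energies are given in electronic energy and a barrier is counted from the complex of the two partners, unless something else is named. The bond orders are of Wiberg's kind, in the IAO basis.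

Two pairs of atoms carry the new bonds: C3 with C4, and O8 with C9. Keep an eye on these four atoms: 1% of the way along the stretch of the path in which the bonds change, the electronic energy at B3LYP-D3(BJ)/def2-SVP in the gas phase lies 4.7 kcal/mol above the complex of the two partners; C3-C4 measures 2.75 Å (bond order 0.05), O8-C9 measures 2.57 Å (0.05).

Where does the transition state lie? The transition state is reached at 47% of the stretch of the path in which the bonds change.

How high is the barrier there? The calculation gives a barrier of 14.7 kcal/mol above the complex of the two partners, in electronic energy at B3LYP-D3(BJ)/def2-SVP in the gas phase. Beside it stands a barrier of 18.5 kcal/mol above the complex of the two partners, in electronic energy at ωB97M-V/def2-TZVP//B3LYP-D3(BJ)/def2-SVP in the gas phase.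

How far have the bond changes come at the transition state? Judged by how far the bond changes have come at the transition state, 38% on average (under 40% early, over 60% late), the transition state is early; the per cent of the stretch says where it lies on the way, which is another measure. The path has a single stage.

Back to C3, C4, O8 and C9 once more. 73% of the way along the stretch of the path in which the bonds change, the electronic energy at B3LYP-D3(BJ)/def2-SVP in the gas phase lies 3.3 kcal/mol above the complex of the two partners; C3-C4 measures 1.78 Å (bond order 0.80), O8-C9 measures 1.92 Å (0.63).

At 73% of that stretch the path is not yet at its end: the energy there lies 27.4 kcal/mol above the minimum at the product end of the path. In the calculation the step has a reaction energy that comes to -24.1 kcal/mol between the minima at the two ends of the path, in electronic energy at B3LYP-D3(BJ)/def2-SVP in the gas phase.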